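Question: for the step `C[NH:6][C:8](=O)[O:2][C:1]#N>>C[NH:6][C:1]#N.O=[C:8]=[O:2]`, what would one forecast from the drawn structures alone, what does the calculation give, and how does each guess compare?

The forecaster could see the reactant `C[NH:6][C:8](=O)[O:2][C:1]#N`, the two products `C[NH:6][C:1]#N` and `O=[C:8]=[O:2]`, the list of bonds that change, and the level and medium of the calculation. It could see no energy, no length and no bond order. The drawn structures say this much. In the reactant N6 carries a methyl group and a hydrogen and is bonded to C8, C8 is bonded to O2, and O2 is bonded to C1 of the cyano group. Between reactant and products N6-C1 forms, O2-C1 breaks and C8-N6 breaks. The cyano group thus changes its place from oxygen to nitrogen, and C8 and O2 are found in carbon dioxide. The reacting atoms N6, C8, O2 and C1 make up a ring of four atoms at the transition state.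

The forecaster reasoned that the lone pair on the nitrogen would add to the carbon of the cyano group. It thought that carbon to be the electrophilic site of the molecule, since the neighbouring oxygen was thought to draw density from it. The forecaster argued that orbitals in the plane of the molecule could be used, so that the repulsion of a cyclic shift of four electrons would be avoided. Against this the forecaster reasoned that the small ring and the need to break two sigma bonds would keep the barrier up. It thought that the methyl group would add some donation, while the carbonyl group was thought to take away from the nucleophilicity of the nitrogen. From this balance came its expected barrier. On the position of the transition state the forecaster reasoned that the release of carbon dioxide should pull it toward the reactant. It reasoned as well that the new bond to nitrogen would have to be made to a good degree for the two leaving bonds to let go. Its guess for the position was therefore a central one. Both breaking bonds were expected to be clearly stretched at the transition state, and the bond between nitrogen and the carbonyl carbon was expected to be the longer of the two.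

Now the calculation, geometry first. The four-membered ring at the saddle point shows 1.63 Å for N6-C1 and 1.56 Å for O2-C1 and 1.51 Å for C8-N6 at the transition state. A word on the further quantities: the bond orders are of Wiberg's kind, in the IAO basis and the charges are IAO charges, at B3LYP-D3(BJ)/def2-SVP on the data set's geometries. For the two breaking bonds the calculation gives a bond order of 0.67 for O2-C1 at the transition state and a bond order of 0.81 for C8-N6. For the new bond it gives a bond order of 0.64 for N6-C1. On how far each has come: N6-C1 has made 52% of its change in bond order, O2-C1 has made 39% of its change in bond order, and C8-N6 has made 34% of its change in bond order. On the three as a group: the three forming and breaking bonds have made 42% of their change in bond order on average. The calculation also gives a synchronicity of 0.87 at the transition state.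

Next the energies, for which a convention is needed: energies are given in electronic energy at B3LYP-D3/TZVP in the gas phase, unless something else is named, and a barrier is counted from the reactant as the data set optimised it on its own. The RGD1 data set reports no path followed from this saddle point at a DFT level; it assigned the saddle point to this reaction with a trained classifier; the energies, at B3LYP-D3/TZVP, are the set's own, and the bond orders and charges are ours, at B3LYP-D3(BJ)/def2-SVP on the set's geometries. The calculation gives a 48.4 kcal/mol barrier in electronic energy at B3LYP-D3/TZVP in the gas phase (above the reactant as the data set optimised it on its own). For the step as a whole it gives a -15.4 kcal/mol reaction energy in electronic energy at B3LYP-D3/TZVP in the gas phase (between the molecules of the two sides, each as the data set optimised it on its own). For the back reaction it gives a reverse barrier in electronic energy at B3LYP-D3/TZVP in the gas phase (above the separate products, each as the data set optimised it on its own) that comes to 63.8 kcal/mol.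

The verdicts come item by item. On the position of the transition state: the blind forecast that the transition state would be central holds: this is a central transition state. On the bond from oxygen to the cyano carbon: the blind forecast of 1.75 Å for O2-C1 at the transition state is 0.19 Å longer than the calculated value. On the bond from the carbonyl carbon to nitrogen: the forecast of 1.80 Å for C8-N6 is 0.29 Å longer than the calculated value. On the height of the barrier: the blind forecast of 36.0 kcal/mol for the barrier in electronic energy at B3LYP-D3/TZVP in the gas phase (above the reactant as the data set optimised it on its own) lies 12.4 kcal/mol under the calculated value.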